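`C/[CH:3]=[C:9](\O)[C:5](=O)[C:4](N)=O`

Two bonds define this rearrangement: C4-C3 forms and C5-C4 breaks. In the reactant `C/[CH:3]=[C:9](\O)[C:5](=O)[C:4](N)=O` the amide carbon C4 is attached to the ketone carbon C5, which in turn is attached to the enol carbon C9, itself doubly bonded to the methyl-bearing carbon C3. In the product `C[CH:3]([C:4](N)=O)[C:9](O)=[C:5]=O` the amide group stands on C3. C9-C3 drops to a single bond, C5-C9 rises to a double bond, and C5 ends as the central carbon of a ketene unit that still carries the hydroxyl group on C9. The amide group thus moves from one end of the chain C5, C9, C3 to the other. At the saddle point the reacting atoms C3, C9, C5 and C4 form a ring of four atoms.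

The saddle point and the minima on both sides of it were optimised at B3LYP-D3(BJ)/def2-SVP in the gas phase; every other level discussed below is a single point on those geometries. As to convention, barriers are counted from the minimum at the reactant end of the path; unless something else is named they are given in electronic energy, in the gas phase, at B3LYP-D3(BJ)/def2-SVP.

What this case can show is limited to one matter. How does the barrier of this one step differ among the levels applied to it? What does the dispersion term contribute, and what does the change of level do?

The dispersion term is taken up at the start: at B3LYP-D3(BJ)/def2-SVP, in electronic energy, the D3(BJ) dispersion term lowers the barrier, counted from the minimum at the reactant end of the path, by 1.1 kcal/mol. For the remaining level, in electronic energy in the gas phase, the change from B3LYP-D3(BJ)/def2-SVP to M06-2X/def2-TZVP//B3LYP-D3(BJ)/def2-SVP raises the barrier, counted from the minimum at the reactant end of the path, by 3.7 kcal/mol.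

With the shifts stated, the barriers themselves can be set down: on the geometries optimised at B3LYP-D3(BJ)/def2-SVP, the saddle point's and those of the minima on both sides, the barrier in electronic energy above the minimum at the reactant end of the path in the gas phase comes to 75.1 kcal/mol at B3LYP-D3(BJ)/def2-SVP, 76.3 kcal/mol at B3LYP/def2-SVP and 78.8 kcal/mol at M06-2X/def2-TZVP.

The reaction energies form a separate question: how does the ketene product stand relative to the enol reactant at each level? At the geometry's own level the calculation finds a reaction energy of 18.6 kcal/mol in electronic energy between the minima at the two ends of the path at B3LYP-D3(BJ)/def2-SVP in the gas phase. Leaving out the dispersion term yields a reaction energy of 19.8 kcal/mol in electronic energy between the minima at the two ends of the path at B3LYP/def2-SVP//B3LYP-D3(BJ)/def2-SVP in the gas phase. The third treatment returns a reaction energy of 15.0 kcal/mol in electronic energy between the minima at the two ends of the path at M06-2X/def2-TZVP//B3LYP-D3(BJ)/def2-SVP in the gas phase.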